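How high is the barrier of this step, and how does the quoted number change with the kind of energy and the level of theory? The reactant is `CO[C@@:1]12[CH:6]=[CH:4][C@@H:7]([C:5](=O)[O:11]1)[C:10](OC)=[C:8]2C`. Its bridgehead C1 carries a methoxy group and O11, and the neighbouring C8 carries a methyl group. C10 carries a second methoxy group, while C7 carries one hydrogen. C5 holds the carbonyl oxygen and links O11 to C7. The step as drawn is `CO[C@@:1]12[CH:6]=[CH:4][C@@H:7]([C:5](=O)[O:11]1)[C:10](OC)=[C:8]2C>>CO[c:1]1[cH:6][cH:4][cH:7][c:10](OC)[c:8]1C.O=[C:5]=[O:11]`. As drawn, from left to right, this step is a retro-Diels-Alder loss of carbon dioxide from the bicyclic adduct of a 2-pyrone and an alkyne. C7-C5 and C1-O11 break. The C5 and O11 unit leaves as carbon dioxide, and the six carbons C1, C6, C4, C7, C10 and C8 remain as a benzene ring.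

From the structures one would expect C1-O11 and C7-C5 to break at once. The forecaster reasoned that the methoxy group on C1 would help C1-O11 to stretch. The methoxy group on C10 should help C7-C5 to loosen. The benzene ring taking shape in the transition state should lower the barrier. The forecaster thought that breaking a carbon-oxygen and a carbon-carbon bond at once would still cost energy. The forecaster reasoned that the new benzene ring and the carbon dioxide would make the reaction energy negative.

For the numbers that come next, unless something else is named, an energy here is an electronic energy at ωB97M-V/def2-TZVP on geometries from B3LYP-D3(BJ)/def2-SVP in the gas phase, and a barrier is counted from the minimum at the reactant end of the path. The calculation gives a barrier in electronic energy above the minimum at the reactant end of the path at ωB97M-V/def2-TZVP//B3LYP-D3(BJ)/def2-SVP in the gas phase that comes to 7.3 kcal/mol. As to the height of the climb, the blind forecast of 23.0 kcal/mol for the barrier in electronic energy above the minimum at the reactant end of the path at ωB97M-V/def2-TZVP//B3LYP-D3(BJ)/def2-SVP in the gas phase came out 15.7 kcal/mol too high.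

The first term to enter is the zero-point energy, with a barrier in electronic energy with zero-point energy above the minimum at the reactant end of the path at ωB97M-V/def2-TZVP//B3LYP-D3(BJ)/def2-SVP in the gas phase that comes to 6.7 kcal/mol. The activation term that comes next is the heat taken up at constant pressure in passing from the reactant minimum to the saddle point. Enthalpy then brings a barrier in enthalpy above the minimum at the reactant end of the path at ωB97M-V/def2-TZVP//B3LYP-D3(BJ)/def2-SVP in the gas phase that comes to 6.5 kcal/mol. Turning to free energy, we find a barrier in free energy (harmonic, 1 atm) above the minimum at the reactant end of the path at ωB97M-V/def2-TZVP//B3LYP-D3(BJ)/def2-SVP in the gas phase that comes to 7.1 kcal/mol. The other standard state comes with a barrier in free energy (harmonic, 1 M) above the minimum at the reactant end of the path at ωB97M-V/def2-TZVP//B3LYP-D3(BJ)/def2-SVP in the gas phase that comes to 7.1 kcal/mol. A separate treatment of the low modes yields a barrier in free energy (low modes after Grimme, 1 atm) above the minimum at the reactant end of the path at ωB97M-V/def2-TZVP//B3LYP-D3(BJ)/def2-SVP in the gas phase that comes to 6.8 kcal/mol. Its counterpart for the other standard state is a barrier in free energy (low modes after Grimme, 1 M) above the minimum at the reactant end of the path at ωB97M-V/def2-TZVP//B3LYP-D3(BJ)/def2-SVP in the gas phase that comes to 6.8 kcal/mol.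

The structures can also stay fixed while the level changes. Keeping the structures of the saddle point and of the minima on both sides as B3LYP-D3(BJ)/def2-SVP gave them, the barrier in electronic energy above the minimum at the reactant end of the path in the gas phase is 4.3 kcal/mol at B3LYP-D3(BJ)/def2-SVP, 3.8 kcal/mol at B3LYP-D3(BJ)/6-31G(d), 7.7 kcal/mol at M06-2X/6-311+G(d,p), 6.1 kcal/mol at ωB97X-D/6-311+G(d,p) and 7.3 kcal/mol at ωB97M-V/def2-TZVP. Three of these levels can be set directly against the level of the geometries. Taken one at a time, set against B3LYP-D3(BJ)/def2-SVP, B3LYP-D3(BJ)/6-31G(d)//B3LYP-D3(BJ)/def2-SVP moves the barrier, counted from the minimum at the reactant end of the path, by 0.5 kcal/mol, which counts as about the same, both in electronic energy in the gas phase. Next, set against B3LYP-D3(BJ)/def2-SVP, M06-2X/6-311+G(d,p)//B3LYP-D3(BJ)/def2-SVP raises the barrier, counted from the minimum at the reactant end of the path, by 3.4 kcal/mol, both in electronic energy in the gas phase. The remaining comparison is that set against B3LYP-D3(BJ)/def2-SVP, ωB97X-D/6-311+G(d,p)//B3LYP-D3(BJ)/def2-SVP raises the barrier, counted from the minimum at the reactant end of the path, by 1.8 kcal/mol, both in electronic energy in the gas phase.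

The step ends with a reaction energy of -52.9 kcal/mol in electronic energy between the minima at the two ends of the path at B3LYP-D3(BJ)/def2-SVP in the gas phase. The same step carries a reaction energy of -46.9 kcal/mol in electronic energy between the minima at the two ends of the path at ωB97M-V/def2-TZVP//B3LYP-D3(BJ)/def2-SVP in the gas phase. The blind forecast of -48.0 kcal/mol for the reaction energy in electronic energy between the minima at the two ends of the path at ωB97M-V/def2-TZVP//B3LYP-D3(BJ)/def2-SVP in the gas phase came out 1.1 kcal/mol too low, which counts as a hit.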